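How far along its path does the saddle point of this step lie, and where does that place the step among the others of its class?

At the reactant end of the path, before any bond has started to change, there is one molecule, `[N-]=[N+]=Nc1ccc(F)cn1`, a pyridine ring that carries an azide group and a fluorine atom. At the other end of the path stands again one molecule, `Fc1ccc2nnnn2c1`, in which the same atoms are joined into two fused rings. With the reacting atoms labelled, the step reads `Fc1cc[c:2]([N:1]=[N+:8]=[N-:3])[n:4]c1>>Fc1cc[c:2]2[n:1][n:8][n:3][n:4]2c1`. The step drawn here, read from left to right, is an azide-tetrazole ring closure.

In the reactant the azide group is an open chain of three nitrogens, N1, N8 and N3, attached through N1 to the ring carbon C2. N8 carries the formal positive charge and N3 the formal negative charge. The ring nitrogen N4 is a direct neighbour of C2, so the end of the chain and the ring nitrogen stand in the same molecule, and the step needs no second partner. N4-N3 forms, and this is the one new bond of the step. No bond breaks as drawn, and no hydrogen moves. C2-N1 is drawn as a single bond in the reactant and gains double-bond character in the product. N8-N3 joins the same two nitrogens on both sides of the arrow. The atoms C2, N1, N8, N3 and N4 make up the new ring, which shares C2 and N4 with the old one. The new ring of the product is five-membered, and the old ring stays six-membered. The product is drawn with no formal charges.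

As for what the reacting atoms bear, C2 carries the azide group and has a ring carbon with a hydrogen as its other neighbour beside N4. N4 has a ring carbon with a hydrogen as its second neighbour. The fluorine atom stands on the next ring carbon along, two bonds from N4 and three bonds from C2. It is the one substituent of the ring besides the azide group.

At B3LYP-D3(BJ)/def2-SVP in the gas phase: electronic energies, counted from the minimum at the reactant end of the path; a bond's progress is the share made of its change in Wiberg bond order between the path's two ends. 21.7 kcal/mol up to the saddle point, +3.0 kcal/mol from end to end of the path. The saddle point in numbers: N4-N3 1.95 Å (bond order 0.47). The forming bond has come 38% of its way at the saddle point; the 382 steps of its class computed alike show a median of 36%, eight of ten between 23% and 39%: this step lies at the upper edge of that span, within a point of its end. Cut in two at their median reaction energy, +0.9 kcal/mol, these steps part so: the half with the lower reaction energies has its saddle points at a median of 25%, the other half at 38%: in this class the bonds have come less far at the saddle points of the steps with the lower reaction energies; this step is of the half with the higher reaction energies. Beside two other classes computed alike, from the most downhill on, each with its median reaction energy and the median of how far the bonds have come at its saddle points: a Diels-Alder reaction with an alkyne as the dienophile, 78 steps: -54.9 kcal/mol, 29%; a rearrangement of an isocyanide to a nitrile, 195 steps: -19.3 kcal/mol, 61%; this step's class, 382 steps: +0.9 kcal/mol, 36%. Eight of ten or more of the steps of this step's class keep within 13 points of its median; allow for as much on a next step of the class; less far the lower that next step's reaction energy. On the same geometries the more reliable ωB97M-V/def2-TZVP gives this step a reaction energy of -2.8 kcal/mol. In electronic energy the step is therefore downhill, not uphill. At ωB97M-V/def2-TZVP the median reaction energy for this step's class would be about -5 kcal/mol in place of +0.9 kcal/mol, so over half of the steps counted for it are downhill, not uphill.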